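`C[c:2]1[n:1][n:6](-c2cc(F)cc(F)c2)[c:3](=O)[o:4]1`

C2-O4 breaks and N6-C3 breaks in this one step, and no bond forms between atoms that were apart in the starting material. Written out with its labels, the whole reaction is `C[c:2]1[n:1][n:6](-c2cc(F)cc(F)c2)[c:3](=O)[o:4]1>>C[C:2]#[N+:1][N-:6]c1cc(F)cc(F)c1.O=[C:3]=[O:4]`. The starting material, `Cc1nn(-c2cc(F)cc(F)c2)c(=O)o1`, is a five-membered ring built from two carbons, two nitrogens and one oxygen, and it carries a carbonyl group and two substituents. The labelled drawing is `C[c:2]1[n:1][n:6](-c2cc(F)cc(F)c2)[c:3](=O)[o:4]1`, and it pays to walk round it atom by atom. O4 is the ring oxygen, bonded to C2 and C3. C3 is the carbonyl carbon, with its own oxygen outside the ring, and it is also bonded to N6. N6 carries the aryl group, a phenyl ring with two fluorine atoms, each meta to the carbon bonded to N6. N6 is bonded to N1 in the ring, and N1 is drawn with a double bond to C2. C2 carries the methyl group.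

Two pieces come out of this one ring. C3 leaves with O4 and with the carbonyl oxygen as `O=[C:3]=[O:4]`, and C3-O4 rises to a double bond. The other piece is the open chain `C[C:2]#[N+:1][N-:6]c1cc(F)cc(F)c1`. C2-N1, drawn double in the ring, is drawn triple in this chain, with a formal plus charge on N1 and a formal minus charge on N6. The methyl group stays on C2 at one end of the chain, and the difluorophenyl group stays on N6 at the other end. Its two fluorine atoms keep their ring positions.

This reaction's class has a card, which rests on 33 reactions of our own computing; each is, as drawn, a loss of carbon dioxide from a 1,3,4-oxadiazol-2(3H)-one to a nitrile imine, and has a path that joins its two ends; all of them start from a 1,3,4-oxadiazol-2(3H)-one with a methyl, phenyl or pentafluorophenyl group at position 5 and a carbon-bound group on the nitrogen at position 3; the same holds of this reaction, which is not one of them. At ωB97M-V/def2-TZVP//B3LYP-D3(BJ)/def2-SVP in the gas phase, all energies are electronic; a barrier counts from the minimum at the reactant end of the path. The card's barriers have a median of 59.2 kcal/mol, which is the card's estimate for this reaction; eight of ten lie between 57.3 kcal/mol and 60.1 kcal/mol. Tried on its own members, each left out in turn, the median of the others misses the calculated barrier by 0.9 kcal/mol on the mean; 88% of these estimates lie within two kcal/mol. Computed for this reaction itself, the barrier is 59.1 kcal/mol. This barrier lies inside the span in which eight of ten of the card's barriers lie. At 0.1 kcal/mol too high, the estimate's miss is smaller than the card's mean error of 0.9 kcal/mol. At the saddle point, C2-O4: between 2.27 Å and 2.46 Å in eight of ten of the card's reactions, 2.30 Å in their median, which is the estimate, 2.27 Å in the calculation, 0.03 Å apart; N6-C3: between 1.66 Å and 1.78 Å in eight of ten of the card's reactions, 1.76 Å in their median, which is the estimate, 1.78 Å in the calculation, 0.02 Å apart. Judged by how far the bond changes have come, the transition state is late.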